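`O=[c:1]1[o:9][c:6](-c2ccc(-c3cccc(F)c3)s2)[n:3][s:8]1`

The bonds that have to break are C6-O9 and S8-C1, and the drawing of the step names them: `O=[c:1]1[o:9][c:6](-c2ccc(-c3cccc(F)c3)s2)[n:3][s:8]1>>O=[C:1]=[O:9].Fc1cccc(-c2ccc([C:6]#[N+:3][S-:8])s2)c1`. The step drawn here, read from left to right, is a loss of carbon dioxide from a 1,3,4-oxathiazol-2-one to a nitrile sulfide. The ring of `O=[c:1]1[o:9][c:6](-c2ccc(-c3cccc(F)c3)s2)[n:3][s:8]1` has five atoms. Inside it, C1 carries the exocyclic oxygen and is joined to O9 and S8; C6 is joined to O9 and N3 and carries the thiophene ring with its fluorophenyl group. No bond forms in the drawing. With C6-O9 and S8-C1 broken, C1 leaves with its two oxygens as `O=[C:1]=[O:9]`, and C1-O9 rises to a double bond. The other fragment, `Fc1cccc(-c2ccc([C:6]#[N+:3][S-:8])s2)c1`, keeps the chain of C6, N3 and S8, with a triple bond drawn between C6 and N3, a formal positive charge on N3 and a formal negative charge on S8.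

How high is the saddle point between these structures? How far does that height shift from one kind of energy to the next? And from which minimum is it counted?

The conventions come in here: the level is ωB97M-V/def2-TZVP//B3LYP-D3(BJ)/def2-SVP in the gas phase and the energies are given in electronic energy, unless something else is named; a barrier is counted from the reactant at its lowest located minimum. The step has to cross a barrier of 42.3 kcal/mol in electronic energy above the reactant at its lowest located minimum at ωB97M-V/def2-TZVP//B3LYP-D3(BJ)/def2-SVP in the gas phase. Beside this bare electronic figure stand the other kinds of energy. The first correction brings a barrier of 40.3 kcal/mol in electronic energy with zero-point energy above the reactant at its lowest located minimum at ωB97M-V/def2-TZVP//B3LYP-D3(BJ)/def2-SVP in the gas phase. Going from electronic energy to electronic energy with zero-point energy at B3LYP-D3(BJ)/def2-SVP in the gas phase lowers the barrier, counted from the reactant at its lowest located minimum, by 2.0 kcal/mol. Next comes a barrier of 40.8 kcal/mol in enthalpy above the reactant at its lowest located minimum at ωB97M-V/def2-TZVP//B3LYP-D3(BJ)/def2-SVP in the gas phase. Going from electronic energy to enthalpy at B3LYP-D3(BJ)/def2-SVP in the gas phase lowers the barrier, counted from the reactant at its lowest located minimum, by 1.5 kcal/mol. Harmonic free energy gives a barrier of 38.4 kcal/mol in free energy (harmonic, 1 atm) above the reactant at its lowest located minimum at ωB97M-V/def2-TZVP//B3LYP-D3(BJ)/def2-SVP in the gas phase. Going from electronic energy to free energy (harmonic, 1 atm) at B3LYP-D3(BJ)/def2-SVP in the gas phase lowers the barrier, counted from the reactant at its lowest located minimum, by 3.9 kcal/mol.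

The treatment of low modes after Grimme gives each vibration an entropy between that of a harmonic oscillator and that of a free rotor, closer to the rotor the softer the vibration, while zero-point energy and enthalpy stay harmonic. With that treatment the step has a barrier of 39.2 kcal/mol in free energy (low modes after Grimme, 1 atm) above the reactant at its lowest located minimum at ωB97M-V/def2-TZVP//B3LYP-D3(BJ)/def2-SVP in the gas phase. Going from electronic energy to free energy (low modes after Grimme, 1 atm) at B3LYP-D3(BJ)/def2-SVP in the gas phase lowers the barrier, counted from the reactant at its lowest located minimum, by 3.1 kcal/mol. A change of standard state brings a barrier of 38.4 kcal/mol in free energy (harmonic, 1 M) above the reactant at its lowest located minimum at ωB97M-V/def2-TZVP//B3LYP-D3(BJ)/def2-SVP in the gas phase, and beside it stands a barrier of 39.2 kcal/mol in free energy (low modes after Grimme, 1 M) above the reactant at its lowest located minimum at ωB97M-V/def2-TZVP//B3LYP-D3(BJ)/def2-SVP in the gas phase.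

The count itself remains to be placed. All the figures so far start from the reactant at its lowest located minimum. The minimum at the reactant end of the path is a starting point of its own, and from it the calculation has a barrier of 42.2 kcal/mol in electronic energy above the minimum at the reactant end of the path at ωB97M-V/def2-TZVP//B3LYP-D3(BJ)/def2-SVP in the gas phase.

Where the step leads is the last question. The step shows a reaction energy of 7.7 kcal/mol in electronic energy between the minima at the two ends of the path at B3LYP-D3(BJ)/def2-SVP in the gas phase. The step also has a reaction energy of 17.9 kcal/mol in electronic energy between the minima at the two ends of the path at ωB97M-V/def2-TZVP//B3LYP-D3(BJ)/def2-SVP in the gas phase.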